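As drawn in `N#CC[C@:1]1(c2ccccc2)[CH2:8][C:6](=O)[O:3]1>>N#CC[C:1](c1ccccc1)=[O:3].O=[C:6]=[CH2:8]`, C1 bears a phenyl ring and a cyanomethyl group, with the cyano group one methylene away from C1. The step drawn here, read from left to right, is a [2+2] cycloreversion of a beta-lactone to a ketene and a carbonyl compound. The reactant is a single molecule built on a four-membered ring of C1, C8, C6 and O3. C1 is a quaternary ring carbon: its four bonds go to the phenyl ring, the cyanomethyl group, C8 and O3, and it is a stereocentre as drawn. C8 is a ring methylene between C1 and C6, with two hydrogens and no other substituent. C6 is the carbonyl carbon of the lactone: it carries the oxygen outside the ring and is joined to C8 and O3. O3 is the ring oxygen that links C1 and C6. Of the four ring atoms, C1 alone carries carbon substituents outside the ring. Two bonds break in this step, C8-C1 and O3-C6, and these are opposite edges of the ring. Of the other two ring bonds, C8-C6 rises to a double bond and C1-O3 rises to a double bond. The ring is gone, and two molecules stand in its place, a ketone and ketene. C1 is now a carbonyl carbon bearing the phenyl ring, the cyanomethyl group and a double bond to O3, and it is no longer a stereocentre. C6 now bears two double bonds, one to C8 and one to its oxygen, and C8 bears its two hydrogens. On geometries from B3LYP-D3(BJ)/def2-SVP throughout: electronic energies in the gas phase, with barriers from the reactant at its lowest located minimum. The barrier of this step: 51.1 kcal/mol at B3LYP/def2-SVP; 50.2 kcal/mol at B3LYP-D3(BJ)/def2-SVP; the move, -0.9 kcal/mol. For that change the class's median is -0.6 kcal/mol over 161 steps computed alike; eight of ten lie between -1.1 kcal/mol and 0.0 kcal/mol; this step lies inside that span. A next step of this class computed alike: its barrier at B3LYP/def2-SVP plus the class's median, give or take 0.6 kcal/mol, is what to expect at B3LYP-D3(BJ)/def2-SVP: it held in eight of ten or more of these steps. Tried on this step: 50.5 kcal/mol expected, 50.2 kcal/mol found at B3LYP-D3(BJ)/def2-SVP: off by 0.3 kcal/mol, inside the allowance.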